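Student: How high is the barrier when a hydroperoxide anion displaces chloride from allyl chloride, and what does the transition state look like?

Tutor: Let me begin with what somebody thinks who sees only the drawn structures. The forecaster pictured a back-side attack of the anionic oxygen on the saturated allylic carbon, with the chloride expected to leave in the same step. The forecaster reasoned that the neighbouring vinyl group would ease the climb, since the orbital developing on the attacked carbon could overlap with the alkene. The forecaster judged chloride a good leaving group and thought that its bond to carbon would stretch readily. The forecaster argued that the second oxygen next to the attacking one should push up the attacking lone pair and make the anion a keen nucleophile. In the forecaster's view the continuum medium would leave the anion reactive and the complex of the two partners weakly bound, so a barrier of middling height was expected. For the geometry, the forecaster expected a clearly stretched bond to chlorine and a new bond to oxygen that would still be long compared with its final length. The forecaster thought that the release of a more stable anion would push the saddle point toward the reactant side, yet it concluded from the balance of the two bonds that the transition state should be called central.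

Now to the calculation, and names come before anything else: partner A is `[O-:9]O`, which bears O9, and partner B is `C=C[CH2:6][Cl:8]`, which bears C6 and Cl8. In the drawn reaction `O[O-:9].C=C[CH2:6][Cl:8]>>C=C[CH2:6][O:9]O.[Cl-:8]` the bond O9-C6 forms and C6-Cl8 breaks. Take the new bond and look at the optimised saddle point, which has O9-C6 measuring 2.39 Å at the transition state; the product end has O9-C6 measuring 1.43 Å at the product end of the path. The blind forecast of 2.10 Å for O9-C6 at the transition state came out 0.29 Å too short. The leaving group's bond starts with C6-Cl8 measuring 1.85 Å at the reactant end of the path, and the saddle point shows C6-Cl8 measuring 2.13 Å at the transition state. On this second distance, the forecast of 2.30 Å for C6-Cl8 came out 0.17 Å too long. The three atoms of the exchange make an angle O9-C6-Cl8 of 169° at the transition state.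

The energy needs a convention, said once: unless something else is named, an energy here is an enthalpy at ωB97M-V/def2-TZVP on geometries from B3LYP-D3(BJ)/ma-def2-SVP (with p functions on hydrogen) in a conductor-like polarizable continuum model of acetonitrile, and a barrier is counted from the complex of the two partners; the geometries were optimised in that medium too. The climb then comes out as a 5.9 kcal/mol barrier in enthalpy above the complex of the two partners at ωB97M-V/def2-TZVP//B3LYP-D3(BJ)/ma-def2-SVP (with p functions on hydrogen) in a conductor-like polarizable continuum model of acetonitrile. The blind forecast of 13.0 kcal/mol for the barrier in enthalpy above the complex of the two partners at ωB97M-V/def2-TZVP//B3LYP-D3(BJ)/ma-def2-SVP (with p functions on hydrogen) in a conductor-like polarizable continuum model of acetonitrile came out 7.1 kcal/mol too high. Beyond the saddle point the computed path ends with a -41.1 kcal/mol reaction energy in enthalpy between the minima at the two ends of the path at ωB97M-V/def2-TZVP//B3LYP-D3(BJ)/ma-def2-SVP (with p functions on hydrogen) in a conductor-like polarizable continuum model of acetonitrile.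

What remains is how far the two bonds have come at the top. A word on the quantities used for that: the charges are IAO charges and the bond orders are of Wiberg's kind, in the IAO basis, at B3LYP-D3(BJ)/ma-def2-SVP (with p functions on hydrogen). By this count O9-C6 has made 18% of its change in bond order at the transition state, while C6-Cl8 has made 34% of its change in bond order. Further, on average the two forming and breaking bonds stand at 26% of their change in bond order. As to where the saddle point lies on the path, the blind forecast that the transition state would be central does not hold: the saddle point is early.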